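`C[c:5]1[n:7][n:2][cH:11][n:3][n:9]1.O=C(C(F)(F)F)[CH:4]=[CH2:8]>>C[C@@:5]12[N:7]=[N:2][C@@H:11]([N:3]=[N:9]1)[CH2:8][C@H:4]2C(=O)C(F)(F)F`

`C[c:5]1[n:7][n:2][cH:11][n:3][n:9]1.C1CC1[CH:4]=[CH2:8]>>C[C@@:5]12[N:7]=[N:2][C@@H:11]([N:3]=[N:9]1)[CH2:8][C@H:4]2C1CC1`

One class holds both reactions shown: taken from left to right as drawn, either one is a Diels-Alder reaction of an azine with an alkene or allene.

One change separates the two drawings: the trifluoroacetyl member has a trifluoroacetyl group on C4, the cyclopropyl member a cyclopropyl group there. Left-hand side of both members: a methyl-substituted six-membered ring of four nitrogens and two carbons, plus a separate alkene. Ring atoms in order: C5 (bearing the methyl), N7, N2, C11 (bearing a hydrogen), N3, N9. The alkene is C4-C8, with C8 as its methylene end. Right-hand side of both members: one molecule, a cage with bridgeheads C5 and C11 and three bridges between them, N7-N2, N3-N9 and C4-C8.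

New on the right are C5-C4 and C11-C8, two bonds, each joining an alkene carbon to a ring carbon. Every atom pair bonded on the left stays bonded on the right, so nothing is gone outright. C4-C8 drops to a single bond. C5-N7, C5-N9, N2-C11 and N3-C11 drop to single bonds, and N7-N2 and N3-N9 rise to double bonds.

The changed group sits directly on C4 on both sides, so on an atom whose bonds change: on the left on an alkene carbon, on the right on a cage carbon bonded to C5 and C8. The trifluoroacetyl member attaches it through the carbonyl carbon, with the oxygen and the fluorines further off. The cyclopropyl member attaches it through one carbon of the three-membered ring.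

At neither level is a structure relaxed again: reactants and products stand as optimised at B3LYP-D3(BJ)/def2-SVP; only the level changes; the reaction energies stay electronic and in the gas phase; right-hand side less left-hand side, taken between the separate, relaxed molecules of the two sides: that is either member's reaction energy; which member has the lower, that is the more negative, reaction energy is said only for differences above 1.0 kcal/mol.

At M06-2X/def2-TZVP, -18.5 kcal/mol is computed as the reaction energy of the trifluoroacetyl member, -23.3 kcal/mol as that of the cyclopropyl member: a difference of 4.8 kcal/mol, and the cyclopropyl member lies lower.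

The trifluoroacetyl member has a reaction energy of -21.0 kcal/mol at ωB97M-V/def2-TZVP, the cyclopropyl member one of -25.9 kcal/mol: a difference of 4.9 kcal/mol, and the cyclopropyl member lies lower.

The cyclopropyl member's reaction energy less the trifluoroacetyl member's equals the energy of an exchange on paper, in which the cyclopropyl member's reaction runs forwards and the trifluoroacetyl member's backwards.

From M06-2X/def2-TZVP to ωB97M-V/def2-TZVP, -2.5 kcal/mol is the shift of the trifluoroacetyl member's reaction energy and -2.6 kcal/mol that of the cyclopropyl member's; the difference reads -4.8 kcal/mol at M06-2X/def2-TZVP and -4.9 kcal/mol at ωB97M-V/def2-TZVP and so changes by 0.1 kcal/mol.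

For this class the count runs over 319 pairs, which draw on 277 reactions: 0.3 kcal/mol is the median size of a difference's change, 2.9 kcal/mol that of a reaction energy's shift; in eight pairs out of ten the change is 0.7 kcal/mol or less; for the 234 pairs that can be ranked at M06-2X/def2-TZVP, the ranking at ωB97M-V/def2-TZVP is the same in 206, reversed in none and too close to call in 28; the pairs counted for the class include this pair.

In the case of one more pair from this class, no correction is applied: the difference at M06-2X/def2-TZVP is taken over at ωB97M-V/def2-TZVP, and eight times out of ten that misses by 0.7 kcal/mol or less; in 206 of the 234 ranked pairs the lower member stays the same; one reaction energy alone shifts by 2.9 kcal/mol in the median, at least double the 0.3 kcal/mol of a difference; the 0.7 kcal/mol reflects how the differences scatter, not how accurate either level is.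

Held against that rule, this pair's difference changes by 0.1 kcal/mol, within the rule's 0.7 kcal/mol; at M06-2X/def2-TZVP as at ωB97M-V/def2-TZVP, the lower reaction energy belongs to the cyclopropyl member.

How often such an estimate holds was counted on some computed cases of the class; for further cases it may hold less often.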